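The forecaster thought first of the diazo group as a three-atom unit with a carbon at one end and a nitrogen at the other. The reaction as drawn is `C=C[C:6](C(=O)OC)=[N+:3]=[N-:9].c1coc([C:5]#[CH:2])c1>>C=C[C@@:6]1(C(=O)OC)[N:3]=[N:9][C:5](c2ccco2)=[CH:2]1`. As drawn, from left to right, this step is a 1,3-dipolar cycloaddition of a diazo compound to an alkyne. Partner A is `C=C[C:6](=[N+:3]=[N-:9])C(=O)OC`, which bears N3, C6 and N9, and partner B is `[CH:2]#[C:5]c1ccco1`, which bears C2 and C5.

In the drawing, C6 carries a vinyl group and a methyl ester, C5 carries a furan ring through the ring carbon next to its oxygen, and C2 carries one hydrogen. Two bonds form, C6-C2 and N9-C5, and they close a ring of five atoms: C6, N3, N9, C5 and C2. The C6-N3 bond drops to a single bond, and C2-C5 goes from a triple to a double bond. The new ring thus keeps one nitrogen-nitrogen double bond and one carbon-carbon double bond. In the drawn product C6 is bound to four atoms other than hydrogen: N3, C2, a vinyl carbon and the ester carbon. The furan ring and the ester group stay as drawn.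

The forecaster reasoned that C6 would be the nucleophilic end of the unit and N9 its electrophilic end. The ester group on C6 should withdraw electron density, and the vinyl group should extend conjugation. The forecaster concluded that partner A would be a stabilised, electron-poor dipole. The furan ring on C5 should push electron density into the alkyne, and the larger orbital coefficients should both fall on C2. The forecaster inferred that the contact between C6 and C2 would dominate and that C6-C2 would be the more advanced bond at the transition state. N9-C5 was expected to trail it, since C5 bears the furan ring and the nitrogen end should be the weaker partner. The forecaster pictured two clearly unequal lengths for the forming bonds. The forecaster judged that a fully substituted C6 would keep the barrier from being trivial, and that the pairing of the furyl alkyne with the ester-bearing diazo group would help. The forecaster expected an early transition state with both forming bonds still long and the alkyne still close to straight.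

In the calculation the path runs in one stage, and the saddle point carries a single imaginary frequency of 451i cm-1. The reacting atoms there form a ring of five atoms, and the arrangement is s-trans: the carbonyl group on C6 has its oxygen on the side of its bond to C6 away from the double bond C6-N3. The next question is how long the two forming bonds are at this point. The optimised structure has C6-C2 measuring 2.21 Å at the transition state. The forecast of 2.25 Å for C6-C2 turned out 0.04 Å too long, which counts as a hit. At the nitrogen end stands N9-C5 measuring 2.24 Å. The forecast of 2.50 Å for N9-C5 turned out 0.26 Å too long. The ring of the product has C6-C2 measuring 1.51 Å at the product end of the path and N9-C5 measuring 1.44 Å.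

For the progress of the bonds, the bond orders are of Wiberg's kind, in the IAO basis, at B3LYP-D3(BJ)/def2-SVP. The bond order of C6-C2 at the transition state, 0.30, and that of N9-C5, 0.28, are about the same. In the same structure the bonds of the two partners show a bond order of 1.20 for C6-N3 at the transition state, a bond order of 2.41 for C2-C5 and a bond order of 2.30 for N3-N9. C6-C2 makes up 56% of the stretching of the two forming bonds in the imaginary mode, and N9-C5 makes up 44% of the stretching of the two forming bonds in the imaginary mode. The saddle point has a synchronicity of 0.93 at the transition state. C6-C2 stands at 31% of its change in bond order at the transition state, and N9-C5 stands at 27% of its change in bond order. The two forming bonds have made 29% of their change in bond order on average. The blind forecast that the transition state would be early holds: the saddle point is early.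

Turning to the energies, unless the sentence names something else, read every energy as electronic energy at ωB97M-V/def2-TZVP on geometries from B3LYP-D3(BJ)/def2-SVP in the gas phase and every barrier as measured from the complex of the two partners. The 20.4 kcal/mol of electronic energy to distort partner A, the 10.5 kcal/mol of electronic energy to distort partner B and the electronic interaction energy of -16.8 kcal/mol between them add up to the barrier of 14.1 kcal/mol in electronic energy above the separated molecules at B3LYP-D3(BJ)/def2-SVP in the gas phase. Between the two ends of the step lies a reaction energy of -39.7 kcal/mol in electronic energy between the minima at the two ends of the path at ωB97M-V/def2-TZVP//B3LYP-D3(BJ)/def2-SVP in the gas phase. The remaining question is the height of the step, and the calculation answers with a 23.2 kcal/mol barrier in electronic energy above the complex of the two partners at ωB97M-V/def2-TZVP//B3LYP-D3(BJ)/def2-SVP in the gas phase. The blind forecast of 17.0 kcal/mol for the barrier in electronic energy above the complex of the two partners at ωB97M-V/def2-TZVP//B3LYP-D3(BJ)/def2-SVP in the gas phase turned out 6.2 kcal/mol too low.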